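`C[C:4]1=[C:1](c2ccncc2)[CH2:7][O:2][S@:5](=O)[CH2:8]1`

Let us put the bonds on the board: C8-S5 has to break, C7-O2 has to break, and no bond forms between atoms that were apart, as we see in `C[C:4]1=[C:1](c2ccncc2)[CH2:7][O:2][S@:5](=O)[CH2:8]1>>C[C:4]([C:1](c1ccncc1)=[CH2:7])=[CH2:8].O=[S:5]=[O:2]`. As drawn, from left to right, this step is a retro-hetero-Diels-Alder loss of sulfur dioxide from a sultine to a diene.

We walk round the reactant. It is a six-membered ring. Starting at S5, we go to C8, a methylene carbon, then to C4, which carries the methyl group, then to C1, which carries the pyridine ring through the carbon opposite its nitrogen, then to C7, the other methylene carbon, then to O2, and back to S5. S5 also holds a second oxygen outside the ring, and it is a stereocentre. C4-C1 is the double bond of the ring.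

On the right of the arrow, S5 keeps both oxygens and leaves as sulfur dioxide, while C8, C4, C1 and C7 make up the chain of the diene, with the methyl group still on C4 and the pyridine ring still on C1. C8-C4 rises to a double bond. C1-C7 rises to a double bond. C4-C1 drops to a single bond. O2-S5 rises to a double bond.

Two conventions go in the corner of the board. Here the level is B3LYP-D3(BJ)/def2-SVP in the gas phase, energies are told in electronic energy and a barrier is measured from the minimum at the reactant end of the path, save where something else is named. The charges are IAO charges and the bond orders are of Wiberg's kind, in the IAO basis.

With that in place, we keep our eyes on C8-S5 and C7-O2. In the calculation, the point at 4% of the stretch of the path in which the bonds change has an electronic energy at B3LYP-D3(BJ)/def2-SVP in the gas phase of 4.3 kcal/mol above the minimum at the reactant end of the path, with 2.03 Å for C8-S5 (bond order 0.72), 1.46 Å for C7-O2 (0.90).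

Now we look for the top of the climb. Where does the transition state lie? The transition state is reached at 41% of the stretch of the path in which the bonds change. The reacting atoms form a ring of six atoms there, and the shape is exo. How do C8-S5 and C7-O2 stand at that place? The point at 41% of the stretch of the path in which the bonds change has an electronic energy at B3LYP-D3(BJ)/def2-SVP in the gas phase of 19.3 kcal/mol above the minimum at the reactant end of the path, with 2.33 Å for C8-S5 (bond order 0.40), 1.96 Å for C7-O2 (0.40).

How high is that pass, counted from the reactant end? The climb comes out as a barrier of 19.3 kcal/mol in electronic energy above the minimum at the reactant end of the path at B3LYP-D3(BJ)/def2-SVP in the gas phase. Right beside it we write a barrier of 24.8 kcal/mol in electronic energy above the minimum at the reactant end of the path at ωB97M-V/def2-TZVP//B3LYP-D3(BJ)/def2-SVP in the gas phase.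

Where on the way from reactant to product does this transition state stand? Early or late is judged here by the bond orders: on average the two breaking bonds have come 55% of their way at the transition state (early under 40%, late over 60%), which makes it central; the place on the way, in per cent of the stretch, is a second measure. Along the path the bonds change in one stage.

We go on past the saddle point and read C8-S5 and C7-O2 once more. The calculation finds that the point at 98% of the stretch of the path in which the bonds change has an electronic energy at B3LYP-D3(BJ)/def2-SVP in the gas phase of 10.3 kcal/mol above the minimum at the reactant end of the path, with 2.79 Å for C8-S5 (bond order 0.10), 2.69 Å for C7-O2 (0.04). The point at 98% of that stretch is not the path's end: its energy stands 3.6 kcal/mol above the minimum at the product end of the path. The step carries a reaction energy of 6.7 kcal/mol in electronic energy between the minima at the two ends of the path at B3LYP-D3(BJ)/def2-SVP in the gas phase.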